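Which bonds have to be made and broken in `F[C:8]F.C[C:2]1=[CH:9]CCCC1=O>>C[C@@:2]12C(=O)CCC[C@@H:9]1[C:8]2(F)F`, and what becomes of C8-C2, C8-C9 and C2-C9?

As drawn, from left to right, this step is an addition of a singlet carbene to an alkene (cyclopropanation).

Let us take it from the structures, one atom at a time. C8-C2 and C8-C9 are the two bonds to make, and both start from the same carbon, C8. No bond has to break outright: C2-C9 drops to a single bond. On the left stand two molecules. `F[C:8]F` is difluorocarbene, whose carbon C8 carries two fluorine atoms and nothing else. `C[C:2]1=[CH:9]CCCC1=O` is a six-membered ring ketone whose ring double bond, C2-C9, stands next to the carbonyl group. C2 carries a methyl group, and C9 carries one hydrogen. On the right stands a single molecule, `C[C@@:2]12C(=O)CCC[C@@H:9]1[C:8]2(F)F`, a bicyclic ketone in which a three-membered ring shares an edge with the six-membered ring. That new ring closes through C8, C2 and C9, and C8 now has four bonds, two of them to fluorine. C2 and C9 are stereocentres in the product as drawn, while the ketone on the left has none.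

In this class two molecules become one; both reaction energies are differences between the separate, relaxed molecules of the two sides, product side less reactant side; a single level serves throughout, B3LYP-D3(BJ)/def2-SVP in the gas phase, for geometries and harmonic frequencies too. This step's reaction energy: -50.6 kcal/mol in electronic energy, -46.4 kcal/mol with zero-point energy; the correction is +4.2 kcal/mol. Zero-point energy is what vibrations hold even at absolute zero; one molecule made from two has more vibrations than the two had together. Over all 22,029 computed steps in which two molecules become one, whatever their class, none larger than 28 non-hydrogen atoms, around a median of +4.5 kcal/mol, four in five of the corrections lie from +3.4 kcal/mol to +5.6 kcal/mol; where no class is known, add 4.5 kcal/mol to the electronic reaction energy and keep a margin of 1.1 kcal/mol. That count is mostly of cycloadditions, though, and a whole class of any kind can lie outside its margin. For the 134 steps counted in this class alone the correction has a median of +4.0 kcal/mol and spans +3.6 kcal/mol to +4.3 kcal/mol in four cases of five; this step's own correction lies inside that range. For a further step of the class: add 4.0 kcal/mol to its electronic reaction energy to obtain the one with zero-point energy; margin 0.4 kcal/mol (how far that range reaches from its median); such a margin covers the correction alone and says nothing of how accurate either reaction energy is. For this step the count of molecules alone leads to -46.1 kcal/mol, the calculation to -46.4 kcal/mol: a gap of 0.3 kcal/mol, inside the count's margin of 1.1 kcal/mol. By the class's rule the estimate is -50.6 kcal/mol plus 4.0 kcal/mol, or -46.6 kcal/mol: a gap of 0.2 kcal/mol to the computed -46.4 kcal/mol, inside that rule's margin of 0.4 kcal/mol; of the two the class's rule lands nearer.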